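`C[C:3](=[CH2:4])[C-:2](c1ccc([N+](=O)[O-])cc1)[N+:6](C)=[CH2:1]>>C[C:3]1=[C:2](c2ccc([N+](=O)[O-])cc2)[N:6](C)[CH2:1][CH2:4]1`

`CCC[C-:2]([C:3](C)=[CH2:4])[N+:6](C)=[CH2:1]>>CCC[C:2]1=[C:3](C)[CH2:4][CH2:1][N:6]1C`

The two reactions shown share their class: either one, taken from left to right as drawn, is a 1,5-electrocyclisation of a C-vinyl azomethine ylide.

The 4-nitrophenyl member and the propyl member are built on the same chain of atoms, running C1, N6, C2, C3, C4. On the left-hand side of each reaction that chain is open. C1 is a methylene end, double-bonded to N6, and N6 carries a methyl group and the formal plus charge. C2 carries the formal minus charge. C3 carries a methyl group and is double-bonded to C4, the second methylene end.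

On the right-hand side both formal charges are gone, and each member is a five-membered ring containing one nitrogen atom. The new bond is C1-C4, and it closes that ring. No bond between the labelled atoms is gone outright: C3-C4 drops to a single bond, N6-C1 drops to a single bond, and C2-C3 rises to a double bond.

The group that changes from one member to the other stands on C2: a 4-nitrophenyl ring in the 4-nitrophenyl member, a propyl chain in the propyl member. On the left-hand side it sits directly on the carbon with the minus charge, an atom whose bonds change. On the right-hand side it sits on that same C2, now a ring carbon double-bonded to C3 and singly bonded to N6. In the ring, C2 lies opposite the new bond C1-C4.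

Neither the kind of energy nor the medium changes: each number is an electronic reaction energy in the gas phase; the four numbers rest on the structures optimised at B3LYP-D3(BJ)/def2-SVP; lower means more negative or less positive, and a lower member is named only where the two differ by more than 1.0 kcal/mol; right-hand side less left-hand side, taken between the reactant and the product, each at its lowest located minimum: that is either member's reaction energy.

The 4-nitrophenyl member has a reaction energy of -41.4 kcal/mol at B3LYP-D3(BJ)/def2-SVP, the propyl member one of -45.6 kcal/mol; the propyl member's reaction energy is the lower of the two, by 4.2 kcal/mol.

At B3LYP-D3(BJ)/def2-TZVP the 4-nitrophenyl member shows a reaction energy of -38.9 kcal/mol, the propyl member one of -42.6 kcal/mol, so that the propyl member lies 3.7 kcal/mol lower.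

The difference, the propyl member's reaction energy less the 4-nitrophenyl member's, is what a formal exchange would cost or give: the propyl member's reaction forwards together with the 4-nitrophenyl member's backwards.

As the level changes, the 4-nitrophenyl member's reaction energy shifts by +2.5 kcal/mol, the propyl member's by +3.0 kcal/mol; the difference reads -4.2 kcal/mol at B3LYP-D3(BJ)/def2-SVP and -3.7 kcal/mol at B3LYP-D3(BJ)/def2-TZVP and so changes by 0.5 kcal/mol.

For 154 counted pairs from 112 reactions of the class, by size, reaction energies shift by 2.7 kcal/mol in the median and differences change by 0.4 kcal/mol; eight in ten differences change by no more than 0.6 kcal/mol; a lower member is named at B3LYP-D3(BJ)/def2-SVP in 132 pairs; at B3LYP-D3(BJ)/def2-TZVP that member stays lower in 127, gives way in none, and the call is too close in 5; this pair was itself counted for the class.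

Looking ahead to the next pair of this class, carry the difference at B3LYP-D3(BJ)/def2-SVP over unchanged; eight times out of ten the difference at B3LYP-D3(BJ)/def2-TZVP lies within 0.6 kcal/mol of that; the lower member stays the lower in 127 of 132 pairs that can be ranked; single reaction energies are shifted at least twice as much, 2.7 kcal/mol against 0.4 kcal/mol in the median; the 0.6 kcal/mol reflects how the differences scatter, not how accurate either level is.

In this pair the difference changes by 0.5 kcal/mol, within the rule's 0.6 kcal/mol; at B3LYP-D3(BJ)/def2-SVP as at B3LYP-D3(BJ)/def2-TZVP, the lower reaction energy belongs to the propyl member.

How often such an estimate holds was counted on some computed cases of the class; for further cases it may hold less often.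

On the same geometries the more reliable ωB97M-V/def2-TZVP gives reaction energies of -49.3 kcal/mol for the 4-nitrophenyl member and -51.8 kcal/mol for the propyl member.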